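Let us put both rings on the board and start with what is drawn. The ethoxycarbonyl member is `CCOC(=O)[C@H]1C=NC1` and the formyl member is `O=C[C@@H]1C=NC1`. We label the ethoxycarbonyl step as `CCOC(=O)[C@H:7]1[CH:9]=[N:5][CH2:2]1>>CCOC(=O)/[CH:7]=[CH:9]\[N:5]=[CH2:2]` and the formyl step as `O=C[C@@H:7]1[CH:9]=[N:5][CH2:2]1>>O=C/[CH:7]=[CH:9]\[N:5]=[CH2:2]`. The ring atoms are C7, C9, N5 and C2, and the double bond of the ring joins C9 and N5. C7 carries the group that varies, an ethoxycarbonyl group in one member and a formyl group in the other. The change stands on a reacting atom itself, at one end of C7-C2, the bond that breaks. In the same step C7-C9 rises to a double bond, N5-C2 rises to a double bond, and C9-N5 drops to a single bond.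

What should a carbonyl group on C7 do to this step? The forecaster reasoned that breaking C7-C2 would put unpaired character on C7 at the transition state. It reasoned that a carbonyl group on C7 should begin to conjugate with the emerging pi system. The forecaster expected a stronger pi acceptor to stabilize that centre and lower the barrier further. The formyl carbonyl would be the cleaner acceptor, with only a hydrogen on its carbon. The alkoxy oxygen of the ester should feed lone-pair density into its carbonyl and blunt the effect. The forecaster expected the formyl member to have the lower barrier, by a gap that would come from a difference of degree in acceptor strength.

For the energies, energies are given in electronic energy at ωB97M-V/def2-TZVP//B3LYP-D3(BJ)/def2-SVP in the gas phase, unless something else is named, and a barrier is counted from the reactant at its lowest located minimum. The blind forecast that the formyl member would have the lower barrier holds: the barrier in electronic energy above the reactant at its lowest located minimum at ωB97M-V/def2-TZVP//B3LYP-D3(BJ)/def2-SVP in the gas phase for the ethoxycarbonyl member, 35.9 kcal/mol, is higher than that for the formyl member, 28.8 kcal/mol. On the size of the gap, the blind forecast of 1.5 kcal/mol for the gap by which the formyl member would lie below the other, both barriers taken in electronic energy above the reactant at its lowest located minimum at ωB97M-V/def2-TZVP//B3LYP-D3(BJ)/def2-SVP in the gas phase, came out 5.6 kcal/mol too small. Across the one change on C7, the barrier in electronic energy above the reactant at its lowest located minimum at ωB97M-V/def2-TZVP//B3LYP-D3(BJ)/def2-SVP in the gas phase of the formyl member lies 7.1 kcal/mol below that of the ethoxycarbonyl member.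

Now we go to the two transition states and look at each in turn. For these structures we keep one convention: bond orders are Wiberg bond orders in the IAO basis, at B3LYP-D3(BJ)/def2-SVP. The transition state is central in both members. The group sits on C7. The bond to ask about next is C7-C2. Side by side on the board, C7-C2 at the transition state of the formyl member, 2.12 Å, is shorter than that bond at the transition state of the ethoxycarbonyl member, 2.16 Å.

Where does each step end? The rings open to the chains `C=N/C=C\C(=O)OCC` and `C=N/C=C\C=O`. For these two ends of the path, the reaction energy in electronic energy between the separate, relaxed molecules of the two sides at ωB97M-V/def2-TZVP//B3LYP-D3(BJ)/def2-SVP in the gas phase for the ethoxycarbonyl member, -4.1 kcal/mol, is higher than that for the formyl member, -5.8 kcal/mol. A second pair of barriers goes on the board: the barrier in electronic energy above the reactant at its lowest located minimum at B3LYP-D3(BJ)/def2-SVP in the gas phase for the ethoxycarbonyl member, 31.6 kcal/mol, is higher than that for the formyl member, 25.1 kcal/mol.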